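`c1cc([C@@H:7]2[CH:4]=[CH:5][CH2:2][N:6]=[N:1]2)co1>>c1cc(/[CH:7]=[CH:4]\[CH:5]=[CH2:2])co1.[N:1]#[N:6]`

`C1CCC([C@@H:7]2[CH:4]=[CH:5][CH2:2][N:6]=[N:1]2)C1>>C1CCC(/[CH:7]=[CH:4]\[CH:5]=[CH2:2])C1.[N:1]#[N:6]`

As drawn, from left to right, either reaction is a retro-Diels-Alder loss of dinitrogen from a 3,6-dihydropyridazine to a diene.

The single change between the two structures is the group on C7: a furan ring in the 3-furyl member, a cyclopentane ring in the cyclopentyl member. Each reactant contains a six-membered ring of four carbons and two nitrogens, read around as C7, C4, C5, C2, N6 and N1. C4 and C5 share a carbon-carbon double bond, N6 and N1 share a nitrogen-nitrogen double bond, and C2 is a methylene carbon. C7 is a stereocentre bearing one hydrogen and the varied group. In both members two bonds break, C7-N1 and C2-N6, and no bond forms between atoms that were apart. C7-C4 and C5-C2 each rise to a double bond, C4-C5 drops to a single bond, and N6-N1 rises to a triple bond. The varied group stands directly on C7, an atom that loses its bond to N1. The products are dinitrogen, built from N1 and N6, and an open-chain diene running from C7 to the methylene end at C2. The varied group remains on C7, and the C7-C4 double bond is drawn cis.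

The geometries come from the gas phase for both media; every barrier below is an electronic energy at B3LYP-D3(BJ)/def2-SVP; either member's barrier starts from the reactant at its lowest located minimum; at 1.0 kcal/mol or less a gap counts as too close to call.

For the 3-furyl member the barrier in the gas phase is 8.5 kcal/mol, for the cyclopentyl member it is 12.1 kcal/mol: the two lie 3.6 kcal/mol apart, and the 3-furyl member has the lower barrier.

In a conductor-like polarizable continuum model of acetonitrile the calculation gives 10.8 kcal/mol for the 3-furyl member and 14.3 kcal/mol for the cyclopentyl member: the two lie 3.5 kcal/mol apart, and the 3-furyl member has the lower barrier.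

Set against the gas phase, the conductor-like model of acetonitrile moves the 3-furyl member's barrier by +2.3 kcal/mol and the cyclopentyl member's by +2.2 kcal/mol; the gap between the two, counted as the cyclopentyl member's barrier less the 3-furyl member's, changes from +3.6 kcal/mol to +3.5 kcal/mol, by 0.1 kcal/mol.

Across 315 counted pairs of 253 reactions in this class, a single barrier moves by a median of 1.9 kcal/mol, the gap of a pair by a median of 0.4 kcal/mol, signs left aside; eight of ten gaps stay within 0.8 kcal/mol; the order that is called in the gas phase, in 144 pairs, stands in the conductor-like model of acetonitrile in 124, is turned round in 1 and is too close to call in 19; this pair is among those counted.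

As for a further pair of this class, the gap in the gas phase stands for the gap in the conductor-like model of acetonitrile, give or take 0.8 kcal/mol in eight cases of ten; a single barrier is another matter: its median move, 1.9 kcal/mol, is at least twice the gap's, 0.4 kcal/mol; these numbers are on the change of medium alone, not on how true the continuum model is.

Here the gap moves by 0.1 kcal/mol, which is within the allowance of 0.8 kcal/mol; the pair's order holds: the 3-furyl member has the lower barrier in the gas phase and in the conductor-like model of acetonitrile.

How often such an estimate holds was counted on some computed cases of the class; for further cases it may hold less often.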